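Let us put the first side on the board and simply read it before anything changes. As drawn, it is two separate molecules, `C=CC` and `[H]/N=C\O`. With labels the alkene is `[CH3:9][CH:8]=[CH2:5]`: three carbons in a row, with the terminal methylene carbon C5 doubly bonded to C8. C8 is singly bonded to the methyl carbon C9, and one of the hydrogens on C9 we call H9. The second molecule is `[H]/[N:4]=[CH:2]\[OH:10]`. It has one carbon, C2, which carries a hydrogen, a hydroxyl group through O10, and a double bond to N4. N4 has a hydrogen of its own.

Which of several like atoms carries a label into the next step is our convention, no finding; otherwise an atom keeps its label throughout. From the first structure to the last, by the labels: C5-C2, C8-O10 and N4-H9 are there at the end and were not at the start; C2-O10, C9-H9 and C8-C5 were there at the start and are not at the end.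

That leaves us with questions. Which bonds change in which step, and what molecule stands between the two steps? How far has each changing bond come at its saddle point? How high is each barrier, and where does the last side lie?

We take the first step. In step 1 C5-C2 and C8-O10 form and C2-O10 breaks. Two bonds form and one breaks, with two molecules on the reactant side and one on the product side. Set the two sides next to each other. In the reactants O10 is bonded to C2. In the product O10 is bonded to C8, and C2 holds C5 where it held O10. The product is `[H]/N=C\CC(C)O`, with labels `[H]/[N:4]=[CH:2]\[CH2:5][CH:8]([OH:10])[CH3:9]`. We read it as a row of atoms: N4 doubly bonded to C2, then the methylene carbon C5, then C8 with its hydroxyl group and the methyl carbon C9. The double bond drawn between C8 and C5 in the alkene is drawn single here. At the saddle point the reacting atoms C5, C2, O10 and C8 form a ring of four atoms.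

How long are the three changing bonds in that ring? The optimised saddle point has lengths of 1.73 Å for C5-C2 and 1.99 Å for C8-O10 and 1.66 Å for C2-O10 at the saddle point of step 1. For the next question we need a definition: by bond order is meant the Wiberg bond order in the IAO basis, by charge the IAO charge, at B3LYP-D3(BJ)/def2-SVP on the data set's geometries. How much bond is there between each pair? We find C5-C2 with a bond order of 0.67 at the saddle point of step 1, C8-O10 with a bond order of 0.37 and C2-O10 with a bond order of 0.60. The alkene's carbon-carbon bond appears as C8-C5 with a bond order of 1.23.

Now the energies, and what kind they are.

The energies are electronic energies, without zero-point or thermal corrections; the level is B3LYP-D3/TZVP, the medium the gas phase; a barrier counts from the side before its step, each molecule optimised on its own. From the RGD1 data set come the energies, at B3LYP-D3/TZVP; from us the bond orders and charges, at B3LYP-D3(BJ)/def2-SVP on its geometries; the set tied each saddle point to its reaction by a trained classifier and reports no path followed from any of them at a DFT level.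

How high is the ring of four? The calculation gives a barrier of 57.8 kcal/mol for step 1. Next to it stands a reaction energy of -13.3 kcal/mol for step 1. For the way back we have a reverse barrier of 71.1 kcal/mol for step 1.

Now the second step, which has `[H]/[N:4]=[CH:2]\[CH2:5][CH:8]([CH3:9])[OH:10]` alone as its reactant. In step 2 N4-H9 forms and C9-H9 and C8-C5 break. One bond forms and two break, with one molecule on the reactant side and two on the product side. Look at where these atoms sit in the molecule. H9 is on the methyl carbon C9, and N4 is the imine nitrogen at the other terminus. Counting N4, C2, C5, C8, C9 and H9 gives six atoms. At the saddle point these reacting atoms form a ring of six atoms.

On the product side the molecule is in two parts: `C=CO`, with labels `[OH:10][CH:8]=[CH2:9]`, and `C=CN`, with labels `[NH2:4][CH:2]=[CH2:5]`. In the one, C8 has its hydroxyl group and is drawn with a double bond to C9. In the other, N4 carries two hydrogens, one of them the former H9, and is singly bonded to C2, while C2 is doubly bonded to C5.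

How do the three bonds that form or break look in the ring of six? The saddle point shows lengths of 1.38 Å for N4-H9 and 1.33 Å for C9-H9 and 2.44 Å for C8-C5 at the saddle point of step 2. Beside these lengths we have N4-H9 with a bond order of 0.39, C9-H9 with a bond order of 0.51 and C8-C5 with a bond order of 0.29. And the three bonds that only change between single and double in the drawing? They come out as C8-C9 with a bond order of 1.35, C5-C2 with a bond order of 1.57 and C2-N4 with a bond order of 1.37.

And the barrier? We get a barrier of 56.6 kcal/mol for step 2. With it comes a reaction energy of 23.0 kcal/mol for step 2. The back reaction has a reverse barrier of 33.5 kcal/mol for step 2.

The last side is on the board, and we can lay the two steps on one scale.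

The numbers do not say that a molecule would take this road: the data set holds each step as an entry of its own, and the joining is ours: one entry's product is the next entry's reactant, and its energies in the two entries agree within 0.05 kcal/mol.

We begin with the two barriers side by side and with where the second saddle point is placed. Step 1's barrier, 57.8 kcal/mol, is the largest, but step 2's, 56.6 kcal/mol, lies within 3.0 kcal/mol of it: no step of this chain is called the slowest. For the placing: the product of step 1 lies 13.3 kcal/mol below the starting molecules; step 2's barrier is 56.6 kcal/mol; so its saddle point lies 43.3 kcal/mol above the starting molecules.

What remains concerns the profile as a whole: its rise, its top and its last side. From the starting molecules to the saddle point of step 1 this chain rises by 57.8 kcal/mol: the largest rise from any of its points to a later saddle point. The highest point of this chain is the saddle point of step 1, 57.8 kcal/mol above the starting molecules. And the end of this chain lies 9.7 kcal/mol above the starting molecules.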